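I start with the drawing. The reaction as drawn is `FC(F)[CH2:6][OH:3].C[C:4](COC(F)(F)F)=[O:9]>>FC(F)[CH:6]=[O:3].C[C@@H:4](COC(F)(F)F)[OH:9]`. On the left, C6 bears a difluoromethyl group and the oxygen O3, and H6 is one of its two hydrogens. H3 stands on O3. C4 is the carbonyl carbon of the partner: it bears a methyl group and a methylene that leads through an oxygen to a trifluoromethyl group, and it is doubly bonded to O9.

Now I read off the changes. H6 leaves C6 for C4: H6-C6 breaks and H6-C4 forms. H3 leaves O3 for O9: O3-H3 breaks and H3-O9 forms. C6-O3 rises to a double bond, and C4-O9 drops to a single bond. On the right, C4 carries four different groups: the methyl group, the methylene, the former H6 and O9.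

As drawn, from left to right, this step is an uncatalysed transfer of two hydrogens from an alcohol to a carbonyl group.

Two things are open. How high is the saddle point of this step? And how far does that number differ from level to level? I commit to an order of work: the geometry's own level, then a change of basis set, then a change of functional and basis set. The saddle point and the minima on both sides were optimised at B3LYP-D3(BJ)/def2-SVP. Every other level on my list is a single point on those structures.

Here the level is B3LYP-D3(BJ)/def2-SVP in the gas phase, energies are told in electronic energy and a barrier is measured from the separated molecules, save where something else is named.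

I take the height of the saddle point now. The calculation finds a barrier of 23.0 kcal/mol in electronic energy above the separated molecules at B3LYP-D3(BJ)/def2-SVP in the gas phase. For the balance of the step I write down a reaction energy that comes to 9.1 kcal/mol in electronic energy between the separate, relaxed molecules of the two sides at B3LYP-D3(BJ)/def2-SVP in the gas phase.

That is my starting point, and I move on. Next I keep the functional and swap the basis set. The single point there gives a barrier of 26.4 kcal/mol in electronic energy above the separated molecules at B3LYP-D3(BJ)/6-31G(d)//B3LYP-D3(BJ)/def2-SVP in the gas phase. For the balance of the step I note a reaction energy that comes to 9.5 kcal/mol in electronic energy between the separate, relaxed molecules of the two sides at B3LYP-D3(BJ)/6-31G(d)//B3LYP-D3(BJ)/def2-SVP in the gas phase. Set against B3LYP-D3(BJ)/def2-SVP, B3LYP-D3(BJ)/6-31G(d)//B3LYP-D3(BJ)/def2-SVP raises the barrier, counted from the separated molecules, by 3.4 kcal/mol; both barriers are in electronic energy in the gas phase.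

Now I change both names at once. Last comes another functional with another basis set. This single point yields a barrier of 32.2 kcal/mol in electronic energy above the separated molecules at M06-2X/6-311+G(d,p)//B3LYP-D3(BJ)/def2-SVP in the gas phase. For the balance of the step I note a reaction energy that comes to 8.8 kcal/mol in electronic energy between the separate, relaxed molecules of the two sides at M06-2X/6-311+G(d,p)//B3LYP-D3(BJ)/def2-SVP in the gas phase. Set against B3LYP-D3(BJ)/def2-SVP, M06-2X/6-311+G(d,p)//B3LYP-D3(BJ)/def2-SVP raises the barrier, counted from the separated molecules, by 9.2 kcal/mol; both barriers are in electronic energy in the gas phase.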